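`CCC(=O)[C:8](=[O:3])[CH2:2][SiH:7](C)C`

The silicon atom Si7 carries two methyl groups and one hydrogen, and its fourth bond goes to the methylene carbon C2. Besides Si7, C2 carries two hydrogens and is bonded to the carbonyl carbon C8, whose oxygen is O3. On its other side C8 is bonded to a second carbonyl carbon, and that one bears an ethyl group, which places two carbonyl groups side by side. Read along the chain, the atoms run Si7, C2, C8, O3, with silicon at one end and oxygen at the other. In the reactant, O3 has its double bond to C8 and no bond to silicon. The reaction as drawn is `CCC(=O)[C:8](=[O:3])[CH2:2][SiH:7](C)C>>CCC(=O)[C:8]([O:3][SiH:7](C)C)=[CH2:2]`.

As drawn, from left to right, this step is a 1,3-shift of a silyl group from carbon to oxygen.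

On the right-hand side Si7 sits on O3 and keeps both methyl groups and its hydrogen. Si7-O3 forms and Si7-C2 breaks. C8-O3 drops to a single bond, and C2-C8 rises to a double bond, which leaves C2 as a methylene end. The second carbonyl group and the ethyl group are drawn alike on both sides.

Now for the path itself. Unless something else is named, an energy here is an electronic energy at B3LYP-D3(BJ)/def2-SVP in the gas phase, and a barrier is counted from the minimum at the reactant end of the path. By bond order is meant the Wiberg bond order in the IAO basis, by charge the IAO charge. The atoms to look at are Si7, O3 and C2. How far does O3 stand from Si7 at a point on the climb, and what bond order do Si7-O3 and Si7-C2 have there?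

At 24% of the stretch of the path in which the bonds change the electronic energy at B3LYP-D3(BJ)/def2-SVP in the gas phase is 26.2 kcal/mol above the minimum at the reactant end of the path, with Si7-O3 at 2.23 Å (bond order 0.17), Si7-C2 at 2.04 Å (0.70).

Si7 is still the atom to watch at the top of the climb. Where does the transition state lie? The transition state lies at 52% of the stretch of the path in which the bonds change.

How high is the barrier that Si7 has to cross on its way from C2 to O3? The climb comes out as a barrier of 36.3 kcal/mol in electronic energy above the minimum at the reactant end of the path at B3LYP-D3(BJ)/def2-SVP in the gas phase. Beside it stands a barrier of 33.1 kcal/mol in electronic energy above the minimum at the reactant end of the path at ωB97M-V/def2-TZVP//B3LYP-D3(BJ)/def2-SVP in the gas phase.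

How far have Si7-O3 and Si7-C2 changed in bond order at the transition state? The two forming and breaking bonds have made 53% of their change in bond order at the transition state, on average: by that measure (under 40% early, over 60% late) it is central; where it lies on the way, in per cent of the stretch, is another measure. Along the path the bonds change in one stage.

C2 and O3 remain the atoms to look at on the far side of the transition state. What separates Si7 from each of them there? At 77% of the stretch of the path in which the bonds change the electronic energy at B3LYP-D3(BJ)/def2-SVP in the gas phase is 27.3 kcal/mol above the minimum at the reactant end of the path, with Si7-O3 at 1.86 Å (bond order 0.60), Si7-C2 at 2.52 Å (0.11).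

The point at 77% of that stretch is not the path's end: its energy stands 36.5 kcal/mol above the minimum at the product end of the path. The calculation gives a -9.2 kcal/mol reaction energy in electronic energy between the minima at the two ends of the path at B3LYP-D3(BJ)/def2-SVP in the gas phase.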